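`CC(=O)[C:7]#[N+:3][O-:5].O=C(C(F)(F)F)[CH:4]=[CH2:9]`

An acetyl group sits on C7 of `CC(=O)[C:7]#[N+:3][O-:5]`, and a trifluoroacetyl group sits on C4 of `O=C(C(F)(F)F)[CH:4]=[CH2:9]`, whose other alkene carbon, C9, is a bare methylene end. The product as drawn is `CC(=O)[C:7]1=[N:3][O:5][CH2:9][C@H:4]1C(=O)C(F)(F)F`. As drawn, from left to right, this step is a 1,3-dipolar cycloaddition of a nitrile oxide to an alkene.

In the nitrile oxide, C7 carries a triple bond to N3; N3 holds a formal positive charge, and O5, singly bonded to N3, a formal negative charge. The alkene partner is a ketone: its carbonyl carbon stands between C4 and the trifluoromethyl group, and C4 carries one hydrogen, C9 two. On the product side there are two new bonds. C7-C4 forms, joining the two carbons that bear the carbonyl groups, and O5-C9 forms, joining the oxygen to the methylene end. C4-C9 drops to a single bond. C7-N3 is drawn as a double bond in the product, where N3 and O5 carry no formal charge. The product has a ring of five atoms, in the order C7, N3, O5, C9, C4. C4 is a stereocentre there, drawn with one configuration, and bears one hydrogen and the trifluoroacetyl group.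

Only the level of the energy changes: the geometries are those of B3LYP-D3(BJ)/def2-SVP; reaction energies are differences between the separate, relaxed molecules of the two sides; all energies are electronic energies in the gas phase. From M06-2X/def2-TZVP to ωB97M-V/def2-TZVP this step's reaction energy goes from -47.3 kcal/mol to -50.4 kcal/mol; the shift is -3.1 kcal/mol. Over 1,539 counted steps of this class, the median shift is -4.3 kcal/mol and eight of ten fall between -5.1 kcal/mol and -3.3 kcal/mol; this step, one of those counted, lies over that span. As to a further step of the class, the estimate of the reaction energy at ωB97M-V/def2-TZVP is the value at M06-2X/def2-TZVP less 4.3 kcal/mol, with a margin of 1.0 kcal/mol, as far as that span reaches from the median; what the margin covers is the shift's spread among the counted steps, not the error of either level. On this step: -47.3 kcal/mol less 4.3 kcal/mol gives -51.6 kcal/mol; the value computed at ωB97M-V/def2-TZVP is -50.4 kcal/mol; the difference, 1.2 kcal/mol, is outside the margin.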